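The ring of atoms in which the bonds change can be read off the reaction as drawn, `COC/[CH:6]=[CH:1]/[CH:8]=[CH2:7].c1coc([CH:4]=[O:3])n1>>COC[C@@H:6]1[CH:1]=[CH:8][CH2:7][O:3][C@@H:4]1c1ncco1`. At the saddle point the reacting atoms form a ring of six, running C6, C1, C8, C7, O3, C4, and its shape is endo. The step drawn here, read from left to right, is a hetero-Diels-Alder reaction of a diene with a heterodienophile.

Take the two partners in turn. The diene `[CH2:7]=[CH:8]/[CH:1]=[CH:6]/COC` carries a methoxymethyl group on C6, and C7 is its methylene end. The aldehyde `[O:3]=[CH:4]c1ncco1` has its carbonyl carbon C4 attached to an oxazole ring, and O3 is the carbonyl oxygen. On the way to `COC[C@@H:6]1[CH:1]=[CH:8][CH2:7][O:3][C@@H:4]1c1ncco1`, C6-C4 forms and C7-O3 forms. C1-C8 rises to a double bond. C6-C1 drops to a single bond, C8-C7 drops to a single bond, and C4-O3 drops to a single bond. The new ring holds one oxygen, O3, and the side chain and the oxazole sit on neighbouring ring carbons, C6 and C4.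

All of that comes from the drawing. What the drawing leaves open is the cost. How high is the barrier, how much energy comes back over the whole step, and how much do those answers depend on the level chosen?

The saddle point and the minima on both sides were optimised at B3LYP-D3(BJ)/def2-SVP, and each other level below is a single point on those same structures. The level is B3LYP-D3(BJ)/def2-SVP in the gas phase, the energies are given in electronic energy and a barrier is counted from the separated molecules, unless something else is named. The calculation puts the step at a barrier of 14.8 kcal/mol in electronic energy above the separated molecules at B3LYP-D3(BJ)/def2-SVP in the gas phase. For the whole step it finds a -25.4 kcal/mol reaction energy in electronic energy between the separate, relaxed molecules of the two sides at B3LYP-D3(BJ)/def2-SVP in the gas phase.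

Same structures, same functional, another basis set: what then? The single point at B3LYP-D3(BJ)/6-31G(d) comes to a barrier of 14.9 kcal/mol in electronic energy above the separated molecules at B3LYP-D3(BJ)/6-31G(d)//B3LYP-D3(BJ)/def2-SVP in the gas phase. Over the whole step it gives a -24.9 kcal/mol reaction energy in electronic energy between the separate, relaxed molecules of the two sides at B3LYP-D3(BJ)/6-31G(d)//B3LYP-D3(BJ)/def2-SVP in the gas phase. With B3LYP-D3(BJ)/def2-SVP as the reference, B3LYP-D3(BJ)/6-31G(d)//B3LYP-D3(BJ)/def2-SVP moves the barrier, counted from the separated molecules, by no more than 0.1 kcal/mol, in electronic energy in the gas phase: the two values count as about the same.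

Next comes M06-2X/def2-TZVP, with a different functional and a different basis set. What does the barrier come to there? This single point stands at a barrier of 20.3 kcal/mol in electronic energy above the separated molecules at M06-2X/def2-TZVP//B3LYP-D3(BJ)/def2-SVP in the gas phase. The two sides of the step are separated by a -27.2 kcal/mol reaction energy in electronic energy between the separate, relaxed molecules of the two sides at M06-2X/def2-TZVP//B3LYP-D3(BJ)/def2-SVP in the gas phase. With B3LYP-D3(BJ)/def2-SVP as the reference, M06-2X/def2-TZVP//B3LYP-D3(BJ)/def2-SVP gives a barrier, counted from the separated molecules, that is 5.5 kcal/mol higher, in electronic energy in the gas phase.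

The final level to try on these structures is ωB97X-D/def2-TZVP. That single point returns a barrier of 23.1 kcal/mol in electronic energy above the separated molecules at ωB97X-D/def2-TZVP//B3LYP-D3(BJ)/def2-SVP in the gas phase. For the whole step it comes to a -24.7 kcal/mol reaction energy in electronic energy between the separate, relaxed molecules of the two sides at ωB97X-D/def2-TZVP//B3LYP-D3(BJ)/def2-SVP in the gas phase. With B3LYP-D3(BJ)/def2-SVP as the reference, ωB97X-D/def2-TZVP//B3LYP-D3(BJ)/def2-SVP gives a barrier, counted from the separated molecules, that is 8.3 kcal/mol higher, in electronic energy in the gas phase.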